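Before any number, what do the drawn structures say? The ketene `CO[C:7](C)=[C:9]=O` carries a methoxy group and a methyl group on its terminal carbon C7, and its central carbon C9 bears the oxygen. The partner `[CH:4]1=[CH:8]OCC1` is a five-membered ring with one oxygen in it. Its double bond joins C8, which is bonded to that oxygen, to C4. Two bonds form, C7-C8 and C9-C4, while C7-C9 drops to a single bond, and so does C4-C8. The product `CO[C@@:7]1(C)[C:9](=O)[C@@H:4]2CCO[C@@H:8]21` holds a four-membered ketone ring fused to the five-membered ring. The other member, `C[C:7](C)=[C:9]=O`, has a second methyl group in place of the methoxy group. The one change sits directly on C7, an atom that gains a bond.

What would one expect such a swap to do to the barrier? The forecaster reasoned that the barrier would respond mainly to the electrophilicity of C9. A methoxy group on C7 was thought to feed electron density into the cumulated system and to leave C9 less electrophilic, though the latter is probably mistaken, as the group's inductive pull works the other way and its π donation misses the ketene's in-plane LUMO. The forecaster argued that this donation would stabilise the ketene itself (a mistake, as alkoxy groups are known to destabilise ketenes), and that part of this supposed stabilisation would be paid back on the way to the transition state. On the forecaster's reasoning, the two alkyl groups of the methyl member should donate only weakly and should keep C9 more reactive. The forecaster concluded that the methyl member would have the lower barrier, and it guessed a definite gap between the two.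

Energies are given in electronic energy at ωB97M-V/def2-TZVP//B3LYP-D3(BJ)/def2-SVP in the gas phase, unless something else is named, and a barrier is counted from the separated molecules. The blind forecast that the methyl member would have the lower barrier does not hold: the barrier in electronic energy above the separated molecules at ωB97M-V/def2-TZVP//B3LYP-D3(BJ)/def2-SVP in the gas phase for the methoxy member, 2.5 kcal/mol, is lower than that for the methyl member, 13.3 kcal/mol. Concerning the size, the blind forecast of 2.0 kcal/mol for the gap by which the methyl member would lie below the other, both barriers taken in electronic energy above the separated molecules at ωB97M-V/def2-TZVP//B3LYP-D3(BJ)/def2-SVP in the gas phase, came out 12.8 kcal/mol too large. From one member to the other, the barrier in electronic energy above the separated molecules at ωB97M-V/def2-TZVP//B3LYP-D3(BJ)/def2-SVP in the gas phase of the methoxy member lies 10.8 kcal/mol below that of the methyl member.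

A barrier alone leaves the structure at its top unexamined. For what comes next, charges are IAO charges and bond orders are Wiberg bond orders in the IAO basis, at B3LYP-D3(BJ)/def2-SVP. The changed group sits on C7, and the bond that C7 gains is C7-C8. How does C7-C8 compare with its partner C9-C4 in each member? In the calculation, at the transition state of the methoxy member, C7-C8 is less advanced than C9-C4, and at the transition state of the methyl member, C9-C4 is further along than C7-C8. Those are rankings inside each member. How far have the two bonds come across the pair? The mean share of their change in bond order that the two forming bonds have made at the transition state of the methyl member, 30%, is larger than that at the transition state of the methoxy member, 24%. Where does that leave the transition state on the path? The transition state is early in both members. How evenly do the two bonds change? Here the synchronicity at the transition state of the methoxy member, 0.23, is smaller than that at the transition state of the methyl member, 0.29.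

Next the atoms. C7 carries the group that was swapped, and a sceptic asks about its charge at once. The charge on C7 at the transition state of the methyl member, -0.14 e, is more negative than that at the transition state of the methoxy member, 0.01 e. And the three other reacting carbons? The two members are about the same in the charge on C9, the charge on C4 and the charge on C8, all at the transition state. Where does the step end? The reaction energy in electronic energy between the separate, relaxed molecules of the two sides at ωB97M-V/def2-TZVP//B3LYP-D3(BJ)/def2-SVP in the gas phase for the methoxy member, -38.5 kcal/mol, is lower than that for the methyl member, -30.4 kcal/mol. A last doubt concerns the method: does the difference appear with the functional that produced the geometries? The barrier in electronic energy above the separated molecules at B3LYP-D3(BJ)/def2-SVP in the gas phase for the methyl member, 8.5 kcal/mol, is higher than that for the methoxy member, -2.9 kcal/mol.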